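`c1ccc([C:3]#[N+:2][N-:6][C:9](c2cccnc2)=[CH2:1])cc1>>c1ccc([C:3]2=[N:2][N:6]=[C:9](c3cccnc3)[CH2:1]2)cc1`

`c1ccc([C:3]#[N+:2][N-:6][C:9](C2OCCO2)=[CH2:1])cc1>>c1ccc([C:3]2=[N:2][N:6]=[C:9](C3OCCO3)[CH2:1]2)cc1`

Taken from left to right as drawn, the one reaction is a 1,5-electrocyclisation of an N-vinyl nitrile imine and so is the other.

One position separates the two reactions: C9 carries a pyridine ring in the 3-pyridyl member, attached with one ring carbon between the point of attachment and the ring nitrogen, and a 1,3-dioxolane ring in the 1,3-dioxolan-2-yl member, attached through the carbon between its two oxygens. On the left-hand side of each reaction stands an open chain: a phenyl group on C3, C3 triply bonded to N2, N2 bonded to N6, N6 bonded to C9, and C9 doubly bonded to the methylene end C1. N2 carries a formal positive charge and N6 a formal negative charge. On the right-hand side stands a five-membered ring of C3, N2, N6, C9 and C1, free of formal charges. The changes between the two sides are the same in both members. A new bond forms between C3 and C1 and closes the ring. C3-N2 is a triple bond on the left and a double bond on the right. N6-C9 is a single bond on the left and a double bond on the right. C9-C1 is a double bond on the left and a single bond on the right. No connection between two atoms of the left-hand side is gone on the right. On each side the changed group sits directly on C9, an atom whose bonds change, and on the right-hand side it stands outside the ring. C9 is bonded to C1, one end of the new bond.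

The level B3LYP-D3(BJ)/def2-SVP and electronic energy are common to the four reaction energies; for both members the reaction energy is taken between the reactant and the product, each at its lowest located minimum, right-hand side less left-hand side; two reaction energies within 1.0 kcal/mol of each other are too close to call; otherwise the more negative one is named as the lower; the four numbers rest on the structures optimised in the gas phase. In the gas phase the reaction energy of the 3-pyridyl member is -41.9 kcal/mol and that of the 1,3-dioxolan-2-yl member -37.5 kcal/mol; the 3-pyridyl member's reaction energy is the lower of the two, by 4.4 kcal/mol. In a conductor-like polarizable continuum model of acetonitrile the 3-pyridyl member shows a reaction energy of -45.1 kcal/mol, the 1,3-dioxolan-2-yl member one of -41.7 kcal/mol; the 3-pyridyl member's reaction energy is the lower of the two, by 3.4 kcal/mol. Run the 1,3-dioxolan-2-yl member's reaction forwards and the 3-pyridyl member's backwards, on paper: the energy of that exchange is the 1,3-dioxolan-2-yl member's reaction energy less the 3-pyridyl member's. From the gas phase to the conductor-like model of acetonitrile, -3.2 kcal/mol is the shift of the 3-pyridyl member's reaction energy and -4.2 kcal/mol that of the 1,3-dioxolan-2-yl member's; with its sign, the difference is +4.4 kcal/mol before and +3.4 kcal/mol after the change, 1.0 kcal/mol apart. In this class, where 86 pairs of 59 reactions are counted, 0.5 kcal/mol is the median size of a difference's change, 3.5 kcal/mol that of a reaction energy's shift; in eight pairs out of ten the change is 1.0 kcal/mol or less; a lower member is named in the gas phase in 54 pairs; in the conductor-like model of acetonitrile that member stays lower in 44, gives way in none, and the call is too close in 10; this pair is part of that count. If a further pair from the class is to be judged, take the difference in the conductor-like model of acetonitrile to be its value in the gas phase: within 1.0 kcal/mol of that value eight times out of ten; the lower member stays the lower in 44 of 54 pairs that can be ranked; the 0.5 kcal/mol of a difference compares with 3.5 kcal/mol for a reaction energy on its own: at least double; whether the continuum model is right in itself, these counts do not say. Held against that rule, this pair's difference changes by 1.0 kcal/mol, within the rule's 1.0 kcal/mol; in the gas phase as in the conductor-like model of acetonitrile, the lower reaction energy belongs to the 3-pyridyl member.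

How often such an estimate holds was counted on some computed cases of the class; for further cases it may hold less often.

With the geometries unchanged, a better level, ωB97M-V/def2-TZVP, gives gas-phase reaction energies of -52.4 kcal/mol for the 3-pyridyl member and -50.3 kcal/mol for the 1,3-dioxolan-2-yl member.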